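The bonds to be made and broken are read from the labelled atoms of the reaction `COC(=O)Oc1cc[c:7]([N:3]=[N+:9]=[N-:2])[n:8]c1>>COC(=O)Oc1cc[c:7]2[n:3][n:9][n:2][n:8]2c1`. The step drawn here, read from left to right, is an azide-tetrazole ring closure. One bond has to be made, N8-N2, and no bond is drawn as broken. The reactant `COC(=O)Oc1cc[c:7]([N:3]=[N+:9]=[N-:2])[n:8]c1` is a pyridine with two substituents. Its ring nitrogen is N8, and the ring carbon next to it, C7, carries the azide group through N3. The azide group is a chain of three nitrogens, N3, N9 and N2, drawn with a formal positive charge on the central atom N9 and a formal negative charge on the terminal atom N2. N3 is joined to C7 by a single bond and to N9 by a double bond, and N9 and N2 are also joined by a double bond. The other substituent is a methyl carbonate group, bound through an oxygen atom to the ring carbon para to C7; the labels mark none of its atoms. In the reactant, N8 has two ring neighbours, C7 and a ring carbon bearing hydrogen, and N2 has N9 as its sole neighbour. N8-N2 forms and closes a ring. C7-N3 gains double-bond character. N3-N9 and N9-N2 each drop from a double bond of the azide group to a bond of the new ring. The product `COC(=O)Oc1cc[c:7]2[n:3][n:9][n:2][n:8]2c1` has a new five-membered ring of C7, N3, N9, N2 and N8, which shares C7 and N8 with the six-membered ring; N8 now bears three ring bonds, N2 now bears N8 and N9, and the formal charges of the azide group are gone. Geometries from B3LYP-D3(BJ)/def2-SVP; on them electronic energies in the gas phase, barriers from the reactant at its lowest located minimum. The barrier of this step: 21.4 kcal/mol at B3LYP-D3(BJ)/def2-SVP; 21.2 kcal/mol at B3LYP-D3(BJ)/def2-TZVP; the move, -0.2 kcal/mol. Of its class 355 steps are computed alike: for them that move has a median of -0.1 kcal/mol, and eight of ten lie between -0.5 kcal/mol and +0.7 kcal/mol: this step lies inside that span. The class's median move, -0.1 kcal/mol, is small: what counts on a next step of this class computed alike is the allowance: the barrier at B3LYP-D3(BJ)/def2-SVP with the median added came within 0.8 kcal/mol of the barrier at B3LYP-D3(BJ)/def2-TZVP in eight of ten or more of these steps. Held against this step: the sum, 21.3 kcal/mol, lies 0.1 kcal/mol from the barrier at B3LYP-D3(BJ)/def2-TZVP, 21.2 kcal/mol: inside the allowance.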